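`CC(=O)c1ccc([C:1]([O:2][CH2:8][C:6]#[CH:9])=[CH2:3])cc1`

Which bonds change in the step drawn next, and where does its barrier stand among the barriers of its class? C1 is the carbon that bears the aryl group, a benzene ring with an acetyl group para to it; the same carbon holds O2 by a single bond and the terminal methylene carbon C3 by a double bond. O2 is the ether oxygen, and its other neighbour is the methylene carbon C8. C8 is joined to C6, and C6 is joined by a triple bond to the terminal alkyne carbon C9, which bears one hydrogen. The reactant is an enol ether whose oxygen also carries a propargyl group. The reaction as drawn is `CC(=O)c1ccc([C:1]([O:2][CH2:8][C:6]#[CH:9])=[CH2:3])cc1>>CC(=O)c1ccc([C:1](=[O:2])[CH2:3][CH:9]=[C:6]=[CH2:8])cc1`. The step drawn here, read from left to right, is a propargyl Claisen-type [3,3]-sigmatropic rearrangement to an allene.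

The reacting chain runs C3, C1, O2, C8, C6, C9, and its two ends are C3 and C9. In this step the new bond C3-C9 forms and O2-C8 breaks. C1-O2 rises to a double bond, and C3-C1 drops to a single bond. C8-C6 rises to a double bond, and the triple bond C6-C9 becomes a double bond. At the saddle point these reacting atoms form a ring of six atoms. The acetyl group and the benzene ring stand as drawn on both sides, with the aryl group on C1. No hydrogen moves between atoms: C3 and C8 each keep two hydrogens, and C9 keeps one. What is new in the product `[CH2:8]=[C:6]=[CH:9][CH2:3][C:1](=[O:2])c1ccc(C(C)=O)cc1` is a ketone carbonyl at C1, attached to the aryl group and to C3, and an allene running from C9 through C6 to C8, with C3 as the methylene link between the carbonyl carbon and C9.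

Electronic energies in the gas phase, barriers from the reactant at its lowest located minimum; both levels on geometries from B3LYP-D3(BJ)/def2-SVP. This step's barrier is 24.3 kcal/mol at B3LYP-D3(BJ)/def2-SVP and 24.5 kcal/mol at B3LYP-D3(BJ)/def2-TZVP: it moves by +0.2 kcal/mol. That move has a median of -1.1 kcal/mol in its class (177 steps computed alike) and runs from -1.8 kcal/mol to +0.1 kcal/mol in eight of ten: this step lies over the upper end of that span. Add the class's median to a barrier at B3LYP-D3(BJ)/def2-SVP: in eight of ten or more of these steps the sum lay within 1.2 kcal/mol of the barrier at B3LYP-D3(BJ)/def2-TZVP; on a next step of the class allow for as much. For this step the sum did not come within the allowance: 23.2 kcal/mol, 1.3 kcal/mol from its barrier at B3LYP-D3(BJ)/def2-TZVP; without the median added the miss is 0.2 kcal/mol; this step is one of the 177 steps counted.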